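`CC(=O)/[CH:8]=[CH:4]/[CH:3]=[CH2:5].FC(F)[CH:2]=[O:1]`

An acetyl group sits directly on C8 of the diene `CC(=O)/[CH:8]=[CH:4]/[CH:3]=[CH2:5]`, a terminal carbon that gains a bond, and the aldehyde `FC(F)[CH:2]=[O:1]` carries a difluoromethyl group on its carbonyl carbon C2. The reaction as drawn is `CC(=O)/[CH:8]=[CH:4]/[CH:3]=[CH2:5].FC(F)[CH:2]=[O:1]>>CC(=O)[C@H:8]1[CH:4]=[CH:3][CH2:5][C@H:2](C(F)F)[O:1]1`. In the drawn product C5-C2 and C8-O1 are new bonds, C3-C4 rises to a double bond, and C5-C3, C4-C8 and C2-O1 each drop to a single bond. In the second member a cyclopropyl group takes the place of the acetyl group on the same carbon, in the diene `C1CC1/[CH:8]=[CH:4]/[CH:3]=[CH2:5]`, and the aldehyde stays as it was. Its reaction is `C1CC1/[CH:8]=[CH:4]/[CH:3]=[CH2:5].FC(F)[CH:2]=[O:1]>>FC(F)[C@@H:2]1[CH2:5][CH:3]=[CH:4][C@@H:8](C2CC2)[O:1]1`.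

From the structures one would expect electrons to flow from the diene into the aldehyde. The forecaster reasoned that the acetyl group would withdraw electron density and weaken the diene as a donor. It expected that conjugation in that reactant would be partly lost at C8. The forecaster pictured the cyclopropyl ring as a mild donor through its bent bonds. It thought that this ring should stabilise positive character developing at C8. The forecaster concluded that the cyclopropyl member would have the lower barrier, and it guessed how wide the gap would be.

The setting, unless another is named: electronic energy, ωB97M-V/def2-TZVP//B3LYP-D3(BJ)/def2-SVP, the gas phase, with a barrier measured from the separated molecules. The blind forecast that the cyclopropyl member would have the lower barrier holds: the barrier in electronic energy above the separated molecules at ωB97M-V/def2-TZVP//B3LYP-D3(BJ)/def2-SVP in the gas phase for the cyclopropyl member, 15.2 kcal/mol, is lower than that for the acetyl member, 20.0 kcal/mol. In the calculation, the barrier in electronic energy above the separated molecules at ωB97M-V/def2-TZVP//B3LYP-D3(BJ)/def2-SVP in the gas phase of the cyclopropyl member lies 4.8 kcal/mol below that of the acetyl member. On the width of that gap, the blind forecast of 3.5 kcal/mol for the gap by which the cyclopropyl member would lie below the other, both barriers taken in electronic energy above the separated molecules at ωB97M-V/def2-TZVP//B3LYP-D3(BJ)/def2-SVP in the gas phase, came out 1.3 kcal/mol too small, which counts as a hit.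

Bond orders are Wiberg bond orders in the IAO basis, at B3LYP-D3(BJ)/def2-SVP. The varied group stands on C8. The bond to ask about next is C8-O1, then C5-C2 at the other end of the diene. For the bond at the varied carbon, C8-O1 at the transition state of the cyclopropyl member, 2.19 Å, is longer than that bond at the transition state of the acetyl member, 2.12 Å. The optimised structures have 2.01 Å for C5-C2 and 2.12 Å for C8-O1 at the transition state of the acetyl member and 1.99 Å for C5-C2 and 2.19 Å for C8-O1 at the transition state of the cyclopropyl member. The two members are about the same in the C5-C2 distance, the share of its change in bond order that C5-C2 has made and the share of its change in bond order that C8-O1 has made, all at the transition state. Within each structure, at the transition state of the acetyl member, C5-C2 is further along than C8-O1, and at the transition state of the cyclopropyl member, C8-O1 is less advanced than C5-C2. The transition state is early in both members. The step ends in the six-membered rings of `CC(=O)[C@H]1C=CC[C@H](C(F)F)O1` and `FC(F)[C@@H]1CC=C[C@@H](C2CC2)O1`, and the reaction energy in electronic energy between the separate, relaxed molecules of the two sides at ωB97M-V/def2-TZVP//B3LYP-D3(BJ)/def2-SVP in the gas phase for the cyclopropyl member, -33.6 kcal/mol, is lower than that for the acetyl member, -31.7 kcal/mol.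

Does the C8-O1 distance at the transition state go along with the barrier here? In this pair the lower barrier in electronic energy above the separated molecules at ωB97M-V/def2-TZVP//B3LYP-D3(BJ)/def2-SVP in the gas phase goes with the longer C8-O1 distance at the transition state.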